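Start with the drawing, `C[C:2]1=[C:1](C)[C@@H:6]2CC[C@H:9]1[C:4]2=[O:3]>>C[C:2]1=[CH:9]CC[CH:6]=[C:1]1C.[C-:4]#[O+:3]`. C6 and C9 each carry one hydrogen and one ring methylene, and the two methylenes are bonded to each other. Next to them stand C1 and C2, each with a methyl group, joined by the C1-C2 double bond. C4 is the carbonyl carbon, double-bonded to O3 and singly bonded to C6 and C9. The reactant is a bicyclic ketone: a six-membered carbocycle runs through C6, C1, C2, C9 and the two methylenes, and C4 bridges it between C6 and C9, closing two five-membered rings. The step drawn here, read from left to right, is a cheletropic loss of carbon monoxide from a cyclic ketone to a diene. Two bonds break in this step, C6-C4 and C9-C4, and C4 leaves with O3 as carbon monoxide, drawn with a carbon-oxygen triple bond, a formal negative charge on C4 and a formal positive charge on O3. The six-membered ring now holds the new diene: C6-C1 rises to a double bond, C2-C9 rises to a double bond, and C1-C2 drops to a single bond. C6 and C9 each now bear one hydrogen as alkene carbons. Geometries from B3LYP-D3(BJ)/def2-SVP; on them electronic energies in the gas phase, barriers from the reactant at its lowest located minimum. The barrier of this step: 37.2 kcal/mol at B3LYP/def2-SVP; 36.3 kcal/mol at B3LYP-D3(BJ)/def2-SVP; the move, -0.9 kcal/mol. That move has a median of -1.1 kcal/mol in its class (386 steps computed alike) and runs from -1.8 kcal/mol to -0.6 kcal/mol in eight of ten: this step lies inside that span. For a next step computed alike expect the barrier at B3LYP-D3(BJ)/def2-SVP within 0.7 kcal/mol of its barrier at B3LYP/def2-SVP plus the class's median: in the class itself that held for eight of ten or more of the steps. This step's own barriers, 37.2 kcal/mol at B3LYP/def2-SVP and 36.3 kcal/mol at B3LYP-D3(BJ)/def2-SVP, differ by 0.9 kcal/mol; the sum with the median, 36.1 kcal/mol, is 0.2 kcal/mol off, within the allowance. This step is itself among the 386 steps counted.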